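`CCC/[CH:3]=[CH:8]/[O:4][CH2:1][C:9]#[CH:2]>>CCC[C@H:3]([CH:2]=[C:9]=[CH2:1])[CH:8]=[O:4]`

`CCOC(=O)/[CH:3]=[CH:8]/[O:4][CH2:1][C:9]#[CH:2]>>CCOC(=O)[C@H:3]([CH:2]=[C:9]=[CH2:1])[CH:8]=[O:4]`

The two reactions shown share their class: either one, taken from left to right as drawn, is a propargyl Claisen-type [3,3]-sigmatropic rearrangement to an allene.

The single change between the two structures is the group on C3: a propyl group in the propyl member, an ethoxycarbonyl group in the ethoxycarbonyl member. On the left-hand side of each reaction stands an open-chain ether. Its oxygen O4 links the alkene carbon C8, double-bonded to C3, with the methylene carbon C1, and C1 carries the alkyne unit of C9 and C2, with a hydrogen on C2. On the right-hand side stands an open-chain aldehyde that is also an allene: C8 and O4 form the aldehyde group, and C2, C9 and C1 form the allene, with C1 as its methylene end. Both units sit on C3.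

The same bonds change in both reactions. The right-hand side has a bond C3-C2 that the left-hand side lacks, and the bond O4-C1 is gone. C8-O4 rises to a double bond, and C3-C8 drops to a single bond. C1-C9 rises to a double bond, and C9-C2, triple on the left, is a double bond on the right.

The changed group sits directly on C3, an atom whose bonds change, on each side: on the left on a carbon of the alkene, on the right on the carbon that holds the new bond C3-C2, next to the aldehyde carbon C8. In the propyl member a methylene carbon joins it to C3, in the ethoxycarbonyl member the carbonyl carbon of the ester.

The four reaction energies are electronic energies, computed for the gas phase; two reaction energies within 1.0 kcal/mol of each other are too close to call; otherwise the more negative one is named as the lower; at neither level is a structure relaxed again: reactants and products stand as optimised at B3LYP-D3(BJ)/def2-SVP; one definition serves both members: right-hand side less left-hand side, taken between the reactant and the product, each at its lowest located minimum.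

For the reaction energy at B3LYP-D3(BJ)/def2-SVP the calculation returns -23.8 kcal/mol for the propyl member and -15.9 kcal/mol for the ethoxycarbonyl member; the propyl member's reaction energy is the lower of the two, by 7.9 kcal/mol.

At B3LYP-D3(BJ)/def2-TZVP the reaction energy of the propyl member is -23.9 kcal/mol and that of the ethoxycarbonyl member -16.2 kcal/mol: a difference of 7.7 kcal/mol, and the propyl member lies lower.

On paper, the ethoxycarbonyl member's reaction forwards and the propyl member's backwards add up to an exchange, whose energy is the ethoxycarbonyl member's reaction energy less the propyl member's.

The step from B3LYP-D3(BJ)/def2-SVP to B3LYP-D3(BJ)/def2-TZVP changes the reaction energy of the propyl member by -0.1 kcal/mol and that of the ethoxycarbonyl member by -0.3 kcal/mol; that takes the difference from +7.9 kcal/mol to +7.7 kcal/mol: a change of 0.2 kcal/mol.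

Within the class (79 counted pairs from 54 reactions), the median sizes are 0.3 kcal/mol for the shift of a reaction energy and 0.4 kcal/mol for the change of a difference; in eight pairs out of ten the change stays at 0.9 kcal/mol or less; a lower member can be named at B3LYP-D3(BJ)/def2-SVP in 69 pairs: at B3LYP-D3(BJ)/def2-TZVP the same member is lower in 65, the other in none, and the call is too close in 4; this pair is part of that count.

In the case of one more pair from this class, no correction is applied: the difference at B3LYP-D3(BJ)/def2-SVP is taken over at B3LYP-D3(BJ)/def2-TZVP, and eight times out of ten that misses by 0.9 kcal/mol or less; of the 69 ranked pairs the ranking survives in 65; here the difference is no steadier than a single reaction energy, whose median shift is 0.3 kcal/mol against 0.4 kcal/mol; the accuracy of either level is not what these counts test.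

Held against that rule, this pair's difference changes by 0.2 kcal/mol, within the rule's 0.9 kcal/mol; at B3LYP-D3(BJ)/def2-SVP as at B3LYP-D3(BJ)/def2-TZVP, the lower reaction energy belongs to the propyl member.

How often such an estimate holds was counted on some computed cases of the class; for further cases it may hold less often.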